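Three bonds have to be made or broken in `CO[B:8](OC)[CH2:9][C:1]#[CH:5].FC[CH:6]=[O:3]>>CO[B:8](OC)[O:3][C@@H:6](CF)[CH:5]=[C:1]=[CH2:9]`: C5-C6 and B8-O3 form, and C9-B8 breaks. As drawn, from left to right, this step is a propargylboration of an aldehyde, in which the far end of the triple bond takes the carbonyl carbon over a ring of six. The left side holds two molecules. In the boron reagent, B8 is bonded to two methoxy groups and to the methylene carbon C9; C9 carries C1, and C1 is triple-bonded to the terminal carbon C5, which bears one hydrogen. The second molecule is fluoroacetaldehyde: its carbonyl carbon C6 is double-bonded to O3 and carries one hydrogen and a fluoromethyl group. The right side holds a single molecule, a borate ester in which B8 is bonded to three oxygens, those of the two methoxy groups and O3. O3 is bonded to C6, drawn as a stereocentre of one configuration, whose other substituents are a hydrogen, the fluoromethyl group and C5. C5 keeps one hydrogen and begins an allene chain, with double bonds from C5 to C1 and from C1 to C9, and C9 is a terminal methylene. C5-C1, a triple bond on the left, is a double bond on the right; C1-C9 rises to a double bond; O3-C6 drops to a single bond. A reaction energy is the difference between the separate, relaxed molecules of the two sides; both levels are run on one set of geometries, from B3LYP-D3(BJ)/def2-SVP; electronic energies in the gas phase are used throughout. This step's reaction energy reads -51.7 kcal/mol at B3LYP-D3(BJ)/def2-SVP and -45.6 kcal/mol at B3LYP-D3(BJ)/def2-TZVP: a shift of +6.1 kcal/mol. Among the 34 steps counted for this class, shifts run from +4.8 kcal/mol to +6.3 kcal/mol in eight cases of ten, with a median of +5.3 kcal/mol; this step, one of those counted, lies inside that span. Given a further step of the class, the reaction energy at B3LYP-D3(BJ)/def2-TZVP is estimated as the one at B3LYP-D3(BJ)/def2-SVP plus 5.3 kcal/mol; 1.0 kcal/mol is the margin, that span's farthest reach from its median; it is the shift's spread that the margin measures: how near either level comes to the true value is another matter. For this step the rule yields -51.7 kcal/mol plus 5.3 kcal/mol, that is -46.4 kcal/mol; the calculation at B3LYP-D3(BJ)/def2-TZVP has -45.6 kcal/mol; the difference, 0.8 kcal/mol, is inside the margin.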